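The phenoxy member: `C[C:5](=[S:2])[O:7][c:1]1ccccc1Oc1ccccc1>>C[C:5]([S:2][c:1]1ccccc1Oc1ccccc1)=[O:7]`. The 4-fluorophenyl member: `C[C:5](=[S:2])[O:7][c:1]1ccccc1-c1ccc(F)cc1>>C[C:5]([S:2][c:1]1ccccc1-c1ccc(F)cc1)=[O:7]`. Taken from left to right as drawn, each of the two reactions is a 1,3 shift of an aryl group from oxygen to sulfur in O-aryl thiono compounds.

Both reactions are built on the same frame: a benzene ring whose carbon C1 carries the reacting unit, and a unit made of C5 with its methyl group, S2 and O7. On the left-hand side of each reaction stands the thiono compound: C5 is double-bonded to S2 and single-bonded to O7, and O7 links C5 to the ring at C1. On the right-hand side stands the isomer with oxygen and sulfur in exchanged roles: C5 is double-bonded to O7 and single-bonded to S2, and S2 links C5 to the ring at C1. The right-hand side has the C1-S2 bond, which the left-hand side lacks, and the C1-O7 bond is gone. In the drawing, the O7-C5 bond rises to a double bond and the C5-S2 bond drops to a single bond. The one group that is changed stands on the ring carbon next to C1. In the phenoxy member this group is a phenyl ring joined through an ether oxygen to that ring carbon. In the 4-fluorophenyl member it is a phenyl ring joined directly to that ring carbon by a carbon-carbon bond, with fluorine on the ring position opposite that bond. On both sides of each reaction the group occupies this place, next to C1, an atom whose bonds change.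

At neither level is a structure relaxed again: reactants and products stand as optimised at B3LYP-D3(BJ)/def2-SVP; what is compared throughout is the electronic reaction energy in the gas phase; one definition serves both members: right-hand side less left-hand side, taken between the reactant and the product, each at its lowest located minimum; two reaction energies within 1.0 kcal/mol of each other are too close to call; otherwise the more negative one is named as the lower. At M06-2X/def2-TZVP the reaction energy of the phenoxy member is -11.6 kcal/mol and that of the 4-fluorophenyl member -9.6 kcal/mol; the phenoxy member's reaction energy is the lower of the two, by 2.0 kcal/mol. The phenoxy member has a reaction energy of -13.3 kcal/mol at ωB97M-V/def2-TZVP, the 4-fluorophenyl member one of -11.1 kcal/mol; the difference comes to 2.2 kcal/mol, and the lower value belongs to the phenoxy member. The difference, the 4-fluorophenyl member's reaction energy less the phenoxy member's, is what a formal exchange would cost or give: the 4-fluorophenyl member's reaction forwards together with the phenoxy member's backwards. Between M06-2X/def2-TZVP and ωB97M-V/def2-TZVP the shifts in reaction energy are -1.7 kcal/mol for the phenoxy member, -1.5 kcal/mol for the 4-fluorophenyl member; that takes the difference from +2.0 kcal/mol to +2.2 kcal/mol: a change of 0.2 kcal/mol. For 160 counted pairs from 145 reactions of the class, one reaction energy shifts by 1.3 kcal/mol and a pair's difference by 0.1 kcal/mol (median sizes); in eight pairs out of ten the difference changes by 0.2 kcal/mol at most; a lower member is named at M06-2X/def2-TZVP in 52 pairs; at ωB97M-V/def2-TZVP that member stays lower in 50, gives way in none, and the call is too close in 2; this pair is one of the pairs counted for the class. For one more pair from the class, no correction is applied: the difference at M06-2X/def2-TZVP is taken over at ωB97M-V/def2-TZVP, and eight times out of ten that misses by 0.2 kcal/mol or less; the ranking is kept in 50 of 52 ranked pairs; single reaction energies are shifted at least twice as much, 1.3 kcal/mol against 0.1 kcal/mol in the median; the 0.2 kcal/mol reflects how the differences scatter, not how accurate either level is. This pair's own difference changes by 0.2 kcal/mol between the two settings, within the rule's 0.2 kcal/mol; the ranking is the same both times: the phenoxy member lies lower at M06-2X/def2-TZVP and at ωB97M-V/def2-TZVP.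

How often such an estimate holds was counted on some computed cases of the class; for further cases it may hold less often.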